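Start with the drawing: `CC[C:8]1=[CH:7][CH:6]=[CH:9]C1.C1COC([CH:4]=[O:2])O1>>CC[C@@:8]12C[C@@H:9]([CH:6]=[CH:7]1)[O:2][C@H:4]2C1OCCO1`. C8 carries an ethyl group and sits in a five-membered carbon ring with C7, C6, C9 and a methylene group. C4 is an aldehyde carbon, double bonded to O2, and it carries an acetal ring. The step drawn here, read from left to right, is a hetero-Diels-Alder reaction of a diene with a heterodienophile. Two new bonds form, C8-C4 and C9-O2. C7-C6 rises to a double bond, while C8-C7, C6-C9 and C4-O2 each drop to a single bond. The bicyclic product is `CC[C@]12C=C[C@H](C1)O[C@H]2C1OCCO1`, and the reacting atoms pass through a ring of six atoms in an endo transition state.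

From these structures the forecaster reasoned that a carbonyl group with a strong pi bond would be a poor dienophile. It reasoned that the acetal ring would make the carbonyl a little more electrophilic. It thought that the ethyl group on C8 would help electronically, and that the quaternary carbon formed there would work against it. For the overall energy, the forecaster reasoned that exchanging two pi bonds for two sigma bonds would release energy, and that the strong carbonyl pi bond and the new bicycle would limit the release.

Anyone planning this reaction asks first how high the climb stands. For the numbers that follow, the setting, unless another is named: electronic energy, ωB97M-V/def2-TZVP//B3LYP-D3(BJ)/def2-SVP, the gas phase, with a barrier measured from the separated molecules. The calculation gives a 13.6 kcal/mol barrier in electronic energy above the separated molecules at ωB97M-V/def2-TZVP//B3LYP-D3(BJ)/def2-SVP in the gas phase. The blind forecast of 27.0 kcal/mol for the barrier in electronic energy above the separated molecules at ωB97M-V/def2-TZVP//B3LYP-D3(BJ)/def2-SVP in the gas phase proved 13.4 kcal/mol too high.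

One saddle point can be quoted in several kinds of energy, and I like to see them one after another. Zero-point energy is the vibrational energy a molecule keeps even at absolute zero. With that term included, the saddle point stands at a 15.9 kcal/mol barrier in electronic energy with zero-point energy above the separated molecules at ωB97M-V/def2-TZVP//B3LYP-D3(BJ)/def2-SVP in the gas phase. Enthalpy comes next, with a 15.0 kcal/mol barrier in enthalpy above the separated molecules at ωB97M-V/def2-TZVP//B3LYP-D3(BJ)/def2-SVP in the gas phase. The step to free energy brings a 29.9 kcal/mol barrier in free energy (harmonic, 1 atm) above the separated molecules at ωB97M-V/def2-TZVP//B3LYP-D3(BJ)/def2-SVP in the gas phase. The low modes get their own treatment in a 30.3 kcal/mol barrier in free energy (low modes after Grimme, 1 atm) above the separated molecules at ωB97M-V/def2-TZVP//B3LYP-D3(BJ)/def2-SVP in the gas phase. A change of standard state brings a 28.1 kcal/mol barrier in free energy (harmonic, 1 M) above the separated molecules at ωB97M-V/def2-TZVP//B3LYP-D3(BJ)/def2-SVP in the gas phase. Both changes at once bring a 28.4 kcal/mol barrier in free energy (low modes after Grimme, 1 M) above the separated molecules at ωB97M-V/def2-TZVP//B3LYP-D3(BJ)/def2-SVP in the gas phase.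

So far the count has started from the separated molecules. The two partners also form a complex at the reactant end of the path, and the count from there gives an 18.7 kcal/mol barrier in electronic energy above the complex of the two partners at ωB97M-V/def2-TZVP//B3LYP-D3(BJ)/def2-SVP in the gas phase. On that same zero, the calculation reaches a 20.0 kcal/mol barrier in electronic energy with zero-point energy above the complex of the two partners at ωB97M-V/def2-TZVP//B3LYP-D3(BJ)/def2-SVP in the gas phase and an 18.5 kcal/mol barrier in enthalpy above the complex of the two partners at ωB97M-V/def2-TZVP//B3LYP-D3(BJ)/def2-SVP in the gas phase. The complex also serves as the zero for a 23.2 kcal/mol barrier in free energy (harmonic, 1 atm) above the complex of the two partners at ωB97M-V/def2-TZVP//B3LYP-D3(BJ)/def2-SVP in the gas phase. Its count with the separate low-mode treatment stands at a 22.0 kcal/mol barrier in free energy (low modes after Grimme, 1 atm) above the complex of the two partners at ωB97M-V/def2-TZVP//B3LYP-D3(BJ)/def2-SVP in the gas phase. How far apart do the two zeros lie? Counted from the complex of the two partners the barrier in electronic energy at B3LYP-D3(BJ)/def2-SVP in the gas phase is 7.6 kcal/mol higher than counted from the separated molecules. The depth of the complex is no sharp number here: in a double-zeta basis close partners borrow each other's basis functions, and that lowers both the complex and the transition state by a few kcal/mol against the separated molecules.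

That leaves the question of where the step ends up. The blind forecast of -14.0 kcal/mol for the reaction energy in electronic energy between the separate, relaxed molecules of the two sides at ωB97M-V/def2-TZVP//B3LYP-D3(BJ)/def2-SVP in the gas phase proved 2.2 kcal/mol too high. The two sides show a reaction energy that comes to -16.2 kcal/mol in electronic energy between the separate, relaxed molecules of the two sides at ωB97M-V/def2-TZVP//B3LYP-D3(BJ)/def2-SVP in the gas phase. The path has a reaction energy that comes to -11.1 kcal/mol in electronic energy between the minima at the two ends of the path at ωB97M-V/def2-TZVP//B3LYP-D3(BJ)/def2-SVP in the gas phase. Its two ends also show a reaction energy that comes to -7.0 kcal/mol in electronic energy between the minima at the two ends of the path at B3LYP-D3(BJ)/def2-SVP in the gas phase.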